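Bonds to make and break in `COc1ccc([C:9]#[N+:4][CH2-:2])cc1.N#CC[CH:6]=[CH2:8]>>COc1ccc([C:9]2=[N:4][CH2:2][CH2:8][C@@H:6]2CC#N)cc1`: C9-C6 and C2-C8 form, and C6-C8 drops to a single bond. The step drawn here, read from left to right, is a 1,3-dipolar cycloaddition of a nitrile ylide to an alkene.

Left side, the ylide: `COc1ccc([C:9]#[N+:4][CH2-:2])cc1`. C9 carries a para-methoxyphenyl group and is drawn with a triple bond to N4; N4 bears the formal plus charge and is joined to C2, a methylene carbon with the formal minus charge. Left side, the alkene: `N#CC[CH:6]=[CH2:8]`. C8 is its terminal methylene carbon; C6 is its inner carbon, with one hydrogen and a cyanomethyl group. Right side, one molecule: `COc1ccc([C:9]2=[N:4][CH2:2][CH2:8][C@@H:6]2CC#N)cc1`, a neutral five-membered ring of four carbons and one nitrogen, with both formal charges gone. The carbon-nitrogen triple bond of the ylide appears here as a double bond between C9 and N4, which makes the ring a cyclic imine. Note the pairing of the ends: the aryl-bearing carbon C9 is bonded to the substituted alkene carbon C6, and the methylene end of the ylide to the terminal alkene carbon. The para-methoxyphenyl group on C9 and the cyanomethyl group on C6 stand on neighbouring ring atoms. C9 has no hydrogen. C6 has one hydrogen, and its four different substituents make it the one stereocentre of the product, drawn as a single configuration. C2 and C8 are now adjacent methylene carbons of the ring.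

All energies are electronic energies in the gas phase; a reaction energy is the difference between the separate, relaxed molecules of the two sides; only the level of the energy changes: the geometries are those of B3LYP-D3(BJ)/def2-SVP. This step's reaction energy is -74.3 kcal/mol at M06-2X/def2-TZVP and -77.9 kcal/mol at ωB97M-V/def2-TZVP; the shift is -3.6 kcal/mol. In this class, with 262 steps counted, shifts run from -4.3 kcal/mol to -3.4 kcal/mol in eight cases of ten, with a median of -3.8 kcal/mol; this step, one of those counted, lies inside that span. On a further step of the class, the estimate of the reaction energy at ωB97M-V/def2-TZVP is the value at M06-2X/def2-TZVP less 3.8 kcal/mol, allowing 0.5 kcal/mol (how far the span above reaches from its median); that margin is on the change of level alone. Applied to this step, the rule turns -74.3 kcal/mol into -78.1 kcal/mol (less 3.8 kcal/mol); the calculation at ωB97M-V/def2-TZVP has -77.9 kcal/mol, a gap of 0.2 kcal/mol, inside the margin.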